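Which groups sit on the reacting atoms of `Fc1ccc([N:4]=[N+:6]=[N-:7])cc1.C[C:1]#[C:2]c1cccnc1>>C[c:1]1[n:7][n:6][n:4](-c2ccc(F)cc2)[c:2]1-c1cccnc1`? The azide nitrogen N4 carries a fluorophenyl ring, N6 stands in the middle of the chain, and N7 is the end with nothing attached. The alkyne carbon C1 carries a methyl group, and C2 carries a pyridyl ring. Two bonds form, N4-C2 and N7-C1. The product holds a five-membered ring of three nitrogens and two carbons. The step drawn here, read from left to right, is a 1,3-dipolar cycloaddition of an azide to an alkyne.

How high should the climb be? From the structures the reaction should run only sluggishly. The forecaster reasoned that the methyl group and the pyridyl ring would polarise the triple bond only weakly. It expected neither partner to offer much frontier-orbital help. It reasoned that the alkyne would have to bend and that both new bonds would develop at once.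

How far down should the step lead? The forecaster reasoned that two sigma bonds would replace two pi bonds and that the triazole ring would add stabilisation of its own. It expected the neighbouring rings on N4 and C2 to temper this somewhat.

What does the calculation say about the climb? The level is ωB97M-V/def2-TZVP//B3LYP-D3(BJ)/def2-SVP in the gas phase, the energies are given in electronic energy and a barrier is counted from the separated molecules, unless something else is named. The calculation finds a barrier of 19.5 kcal/mol at ωB97M-V/def2-TZVP//B3LYP-D3(BJ)/def2-SVP in the gas phase, in electronic energy, above the separated molecules. The blind forecast of 27.0 kcal/mol for the barrier in electronic energy above the separated molecules at ωB97M-V/def2-TZVP//B3LYP-D3(BJ)/def2-SVP in the gas phase was 7.5 kcal/mol too high.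

Does that number change with the kind of energy? Next in line comes a barrier of 20.1 kcal/mol at ωB97M-V/def2-TZVP//B3LYP-D3(BJ)/def2-SVP in the gas phase, in electronic energy with zero-point energy, above the separated molecules. The step after that gives a barrier of 19.7 kcal/mol at ωB97M-V/def2-TZVP//B3LYP-D3(BJ)/def2-SVP in the gas phase, in enthalpy, above the separated molecules. For free energy, the value is a barrier of 33.5 kcal/mol at ωB97M-V/def2-TZVP//B3LYP-D3(BJ)/def2-SVP in the gas phase, in free energy (harmonic, 1 atm), above the separated molecules. The barrier, counted from the separated molecules, rises by 14.0 kcal/mol when free energy (harmonic, 1 atm) takes the place of electronic energy at B3LYP-D3(BJ)/def2-SVP in the gas phase.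

What do the low modes and the standard state do? The treatment of low modes after Grimme places each vibration's entropy between that of a harmonic oscillator and that of a free rotor, the closer to the rotor the softer the vibration, while zero-point energy and enthalpy stay harmonic. That treatment brings a barrier of 34.5 kcal/mol at ωB97M-V/def2-TZVP//B3LYP-D3(BJ)/def2-SVP in the gas phase, in free energy (low modes after Grimme, 1 atm), above the separated molecules. The other standard state brings a barrier of 31.6 kcal/mol at ωB97M-V/def2-TZVP//B3LYP-D3(BJ)/def2-SVP in the gas phase, in free energy (harmonic, 1 M), above the separated molecules. Its counterpart under Grimme's treatment is a barrier of 32.6 kcal/mol at ωB97M-V/def2-TZVP//B3LYP-D3(BJ)/def2-SVP in the gas phase, in free energy (low modes after Grimme, 1 M), above the separated molecules.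

Where does the step lead? The first figure is a reaction energy of -57.5 kcal/mol at B3LYP-D3(BJ)/def2-SVP in the gas phase, in electronic energy, between the minima at the two ends of the path. The second is a reaction energy of -62.0 kcal/mol at ωB97M-V/def2-TZVP//B3LYP-D3(BJ)/def2-SVP in the gas phase, in electronic energy, between the minima at the two ends of the path. The third is a reaction energy of -69.9 kcal/mol at ωB97M-V/def2-TZVP//B3LYP-D3(BJ)/def2-SVP in the gas phase, in electronic energy, between the separate, relaxed molecules of the two sides. The blind forecast of -56.0 kcal/mol for the reaction energy in electronic energy between the separate, relaxed molecules of the two sides at ωB97M-V/def2-TZVP//B3LYP-D3(BJ)/def2-SVP in the gas phase was 13.9 kcal/mol too high.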